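The forecaster could see the two drawn structures, the list of bonds that change, and the method to be used; it could see no energy, no length and no bond order. The reactant is `C/[C:5](C(N)=O)=[N:3]/[CH:2]=O` and the product is `C[CH:5](C(N)=O)[N:3]=[C:2]=O`. Read off the drawings, the job is a hydrogen shift inside one molecule. C2-H2 breaks and C5-H2 forms. C2 and C5 are both attached to N3, so the reacting atoms C5, N3, C2 and H2 make a ring of four atoms at the saddle point. In the product C5 carries a methyl group, an amide group, the former H2 and N3, and C2 sits between N3 and its oxygen with a double bond drawn to each.

The forecaster reasoned that a hydrogen handed between two carbons through so tight a ring would be electronically disfavoured. It thought the methyl and amide groups on C5 would do nothing much to ease the transfer. The forecaster concluded that the barrier should be high even with a comfortable product. For the geometry, the forecaster pictured H2 bridging the two carbons at roughly equal stretch, and it expected the bond to C5 to be only a touch the longer of the two. The forecaster judged that the transition state would be central.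

The saddle point and the energies are the RGD1 data set's: electronic energies at B3LYP-D3/TZVP in the gas phase, each side as the set optimised it. The set assigned the saddle point to this reaction with a trained classifier and reports no path followed from it at a DFT level. Bond orders (Wiberg, IAO basis) and IAO charges are ours, at B3LYP-D3(BJ)/def2-SVP on the set's geometries.

At the saddle point the calculation gives 1.67 Å for C5-H2 and 1.30 Å for C2-H2 at the transition state. The bond orders there come out as a bond order of 0.25 for C5-H2 and a bond order of 0.55 for C2-H2. On how much of its change each has made: C5-H2 has made 26% of its change in bond order, and C2-H2 has made 38% of its change in bond order. The two bonds to N3 also show up in the bond orders, with a bond order of 1.44 for C2-N3 and a bond order of 1.16 for C5-N3. For the hydrogen itself the calculation gives H2 with a charge of 0.02 e.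

Now the energies. The calculation gives a 64.9 kcal/mol barrier above the reactant. For the step as a whole it gives a reaction energy that comes to -15.7 kcal/mol. For the way back it gives a reverse barrier above the product that comes to 80.5 kcal/mol.

That leaves the verdicts, item by item. On the height of the climb: the blind forecast of 62.0 kcal/mol for the barrier was 2.9 kcal/mol too low. On the bond being made: the blind forecast of 1.45 Å for C5-H2 at the transition state was 0.22 Å too short. On the bond being given up: the forecast of 1.40 Å for C2-H2 was 0.10 Å too long, which counts as a hit. On the place of the saddle point between the two sides: the blind forecast that the transition state would be central does not hold: the saddle point is early.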